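Here is the step on the board today: `C/[CH:6]=[CH:5]/[CH:4]=[CH2:9].Brc1ccc(C[CH:1]=[O:8])cc1>>C[C@H:6]1[CH:5]=[CH:4][CH2:9][O:8][C@H:1]1Cc1ccc(Br)cc1`. The opening thought was simple: the forecaster reasoned that the carbonyl would be the electron-poor partner and the diene the electron-rich one. The step drawn here, read from left to right, is a hetero-Diels-Alder reaction of a diene with a heterodienophile. To keep the names straight, partner A is `[CH2:9]=[CH:4]/[CH:5]=[CH:6]/C`, which bears C4, C5, C6 and C9, and partner B is `[O:8]=[CH:1]Cc1ccc(Br)cc1`, which bears C1 and O8.

Now read the drawing with me. C6 carries the methyl group, C9 is the unsubstituted end of the diene, and C1 is the aldehyde carbon. Two new bonds form, C6-C1 and C9-O8, and a six-membered ring closes. C5-C4 rises to a double bond, while C6-C5, C4-C9 and C1-O8 each drop to a single bond.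

Which bond would get going sooner? The forecaster reasoned that the methyl group would raise the electron density at C6 and send electrons toward C1, but was probably mistaken about C6, since a methyl group there enriches the far end of the diene, C9, rather than its own carbon. It reasoned that oxygen would be a poor acceptor until the carbon end had committed. The forecaster expected C9-O8 to stay noticeably longer than C6-C1 at the transition state.

And how high should the climb be? The forecaster reasoned that the aldehyde would lack any activating acid or withdrawing group. It expected the bromine to have almost no effect through the methylene spacer. The forecaster argued that bringing two molecules together would add an entropic penalty to an already hard electronic climb. The forecaster expected bond-forming distances partway along and an only modestly exergonic reaction, and it concluded that the transition state should be central.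

So what comes out? The calculation locates an endo transition state with a single imaginary frequency of 542i cm-1, and the path runs in one stage. The reacting atoms there form a ring of six atoms.

Take the carbon-carbon bond. The path offers a C6-C1 distance of 1.54 Å at the product end of the path and a C6-C1 distance of 2.05 Å at the transition state. The forecast of 2.05 Å for C6-C1 is exactly the calculated value and counts as a hit.

What about the carbon-oxygen bond? Here you find a C9-O8 distance of 1.42 Å at the product end of the path and a C9-O8 distance of 2.01 Å at the transition state. The forecast of 2.30 Å for C9-O8 is 0.29 Å longer than the calculated value.

How far have the bonds come? You need a yardstick for that: by bond order is meant the Wiberg bond order in the IAO basis, by charge the IAO charge, at B3LYP-D3(BJ)/def2-SVP. The optimised structure has a C6-C1 bond order of 0.47 at the transition state and a C9-O8 bond order of 0.37. Around the ring you read a C5-C4 bond order of 1.43, a C6-C5 bond order of 1.37 and a C4-C9 bond order of 1.46, and the old carbonyl shows a C1-O8 bond order of 1.42. In terms of progress, C6-C1 has made 49% of its change in bond order, and C9-O8 has made 38% of its change in bond order. The two forming bonds have made 43% of their change in bond order on average, with a synchronicity of 0.87 at the transition state. The blind forecast that the transition state would be central holds: this is a central transition state.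

Which orbital pair has the narrower gap? The gap from the HOMO of partner A to the LUMO of partner B at B3LYP-D3(BJ)/def2-SVP, 4.9 eV, is smaller than the gap from the HOMO of partner B to the LUMO of partner A at B3LYP-D3(BJ)/def2-SVP, 5.9 eV. And how much charge crosses between the partners? Partner A has given up 0.23 e of charge at the transition state, and partner B has taken up 0.23 e of charge at the transition state.

Now for the energies, and first the setting: the setting, unless another is named: free energy (harmonic, 1 atm), ωB97M-V/def2-TZVP//B3LYP-D3(BJ)/def2-SVP, the gas phase, with a barrier measured from the separated molecules. What does it cost to bend the two molecules into shape? The electronic distortion energy of partner B at B3LYP-D3(BJ)/def2-SVP in the gas phase, 15.9 kcal/mol, is smaller than that of partner A, 28.4 kcal/mol. The 28.4 kcal/mol of electronic energy to distort partner A, the 15.9 kcal/mol of electronic energy to distort partner B and the electronic interaction energy of -26.7 kcal/mol between them add up to the barrier of 17.6 kcal/mol in electronic energy above the separated molecules at B3LYP-D3(BJ)/def2-SVP in the gas phase.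

Where does the step end up? The calculation places it at a reaction energy of -6.4 kcal/mol between the separate, relaxed molecules of the two sides, in free energy (harmonic, 1 atm) at ωB97M-V/def2-TZVP//B3LYP-D3(BJ)/def2-SVP in the gas phase.

That leaves the climb itself, which comes out as a 41.6 kcal/mol barrier above the separated molecules, in free energy (harmonic, 1 atm) at ωB97M-V/def2-TZVP//B3LYP-D3(BJ)/def2-SVP in the gas phase. The blind forecast of 38.0 kcal/mol for the barrier in free energy (harmonic, 1 atm) above the separated molecules at ωB97M-V/def2-TZVP//B3LYP-D3(BJ)/def2-SVP in the gas phase lies 3.6 kcal/mol under the calculated value.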